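Let us begin with the bonds in `COc1cccc(/[N:6]=[CH:8]/[N-:5][N+:2]#[C:3]C)c1>>COc1cccc(-[n:6]2[c:3](C)[n:2][n:5][cH:8]2)c1`: C3-N6 has to be made, and nothing drawn has to break. The step drawn here, read from left to right, is a ring closure of an N-imidoyl nitrile imine to a 4H-1,2,4-triazole.

Now we read the left side along the chain. C3 carries the methyl group and is drawn triply bonded to N2, which has the formal plus charge. N5, bonded to N2, has the formal minus charge and is joined to C8, the carbon with the one hydrogen. C8 is drawn doubly bonded to N6, and N6 bears the methoxyphenyl ring. On the right stands a five-membered ring of three nitrogens and two carbons, with the methoxyphenyl group on one ring nitrogen and the methyl group on a ring carbon. Written with localised bonds, that ring has C3-N2 as a double bond, N5-C8 as a double bond and C8-N6 as a single bond.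

We have several questions on the board. How close have C3 and N6 come at the transition state? How far have the bonds along the chain moved by then? Do the charges on those two atoms shift? How high is the climb, and where does the step end?

For the gap between the two atoms, the calculation has C3-N6 measuring 2.47 Å at the transition state, set beside C3-N6 measuring 1.38 Å at the product end of the path. The charges are IAO charges and the bond orders are of Wiberg's kind, in the IAO basis, at B3LYP-D3(BJ)/def2-SVP. Taking the new link, we see a bond order of 0.18 for C3-N6 at the transition state, and C3-N6 stands at 11% of its change in bond order. Along the chain we find a bond order of 2.29 for C3-N2, a bond order of 1.26 for N5-C8 and a bond order of 1.64 for C8-N6. Where does that put the saddle point between reactant and product? The saddle point is early. Is there any stop along the way? The path has a single stage.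

And the charges on the two atoms that meet? C3 carries 0.10 e on C3 at the reactant end of the path, then 0.17 e on C3 at the transition state. N6 carries -0.36 e on N6 at the reactant end of the path, then -0.35 e on N6 at the transition state.

Now the height of the climb. What follows is free energy (harmonic, 1 atm) at ωB97M-V/def2-TZVP on geometries from B3LYP-D3(BJ)/def2-SVP in the gas phase, with each barrier counted from the minimum at the reactant end of the path, wherever nothing else is named. Level after level on the same structures (the saddle point and the minima on both sides, from B3LYP-D3(BJ)/def2-SVP), the barrier in free energy (harmonic, 1 atm) above the minimum at the reactant end of the path in the gas phase reads 6.2 kcal/mol at B3LYP-D3(BJ)/def2-SVP, 6.5 kcal/mol at M06-2X/6-311+G(d,p), 6.3 kcal/mol at PBE0-D3(BJ)/def2-SVP, 5.9 kcal/mol at PBE0-D3(BJ)/def2-TZVP and 4.9 kcal/mol at ωB97M-V/def2-TZVP. What does a surrounding continuum do to that barrier? Going from the gas phase to the SMD (solvation model based on density) continuum model of acetonitrile at B3LYP-D3(BJ)/def2-SVP, in electronic energy, raises the barrier, counted from the reactant at its lowest located minimum, by 1.1 kcal/mol. Going from the gas phase to the SMD (solvation model based on density) continuum model of toluene at B3LYP-D3(BJ)/def2-SVP, in electronic energy, moves the barrier, counted from the reactant at its lowest located minimum, by 0.7 kcal/mol: the two values count as about the same.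

Where does the step end? The ring closure comes out with a -53.1 kcal/mol reaction energy between the minima at the two ends of the path, in free energy (harmonic, 1 atm) at ωB97M-V/def2-TZVP//B3LYP-D3(BJ)/def2-SVP in the gas phase.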